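A ring of five reacting atoms at the transition state carries every bond change of this step, and the reaction as drawn supplies those atoms: `C=CC[N+:6](=[CH2:9])[O-:5].O=C[CH:3]=[CH2:7]>>C=CC[N:6]1[CH2:9][C@@H:3](C=O)[CH2:7][O:5]1`. They are C9, N6 and O5 from one partner, and C3 and C7 from the other.

What does each partner bring? One partner, `C=CC[N+:6](=[CH2:9])[O-:5]`, is a nitrone. Its N6 bears a formal positive charge, a double bond to the methylene carbon C9, a single bond to O5 and an allyl group, and O5 bears a formal negative charge. The other partner, `[CH2:7]=[CH:3]C=O`, brings the carbon-carbon double bond C3-C7. Its C3 carries the aldehyde group, and C7 is a methylene end.

Which bonds must change? Two bonds form: C9-C3 joins the methylene carbon of the nitrone to the carbon with the aldehyde group, and O5-C7 joins the oxygen to the methylene end. In the same step C9-N6 drops to a single bond and C3-C7 drops to a single bond. N6-O5 is drawn as a single bond on both sides.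

What stands at the end? The product `C=CC[N:6]1[CH2:9][C@@H:3](C=O)[CH2:7][O:5]1` is a five-membered ring as drawn, running N6, C9, C3, C7, O5 and back to N6. Nitrogen and oxygen bear no formal charge there. The allyl group stays on N6 and the aldehyde group stays on C3, which is now a stereocentre, drawn with one configuration.

What shape does the saddle point take? The transition state is endo, with the aldehyde's carbonyl group s-cis to the reacting C3-C7 double bond.

What does it cost to reach it?

Energies are electronic, at B3LYP-D3(BJ)/def2-SVP; the barrier is counted from the complex of the two partners; each number in a solvent rests on single points at the gas-phase geometries and is set against the gas phase; 0.5 kcal/mol or less counts as about the same. The calculation gives a barrier of 8.3 kcal/mol in the gas phase. Acetonitrile raises the barrier by 0.6 kcal/mol in the conductor-like model and raises it by 0.2 kcal/mol in SMD: the second counts as about the same as in the gas phase. Toluene raises the barrier by 0.3 kcal/mol in the conductor-like model and raises it by 0.1 kcal/mol in SMD: both count as about the same as in the gas phase. Between the two solvents in the conductor-like model the barrier differs by 0.3 kcal/mol, which counts as about the same.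

Charges are IAO charges. The labelled atoms are C9, N6, O5, C3 and C7 as drawn, and the bonds that change at them are C9-C3, O5-C7, C9-N6, C3-C7 and N6-O5; the last changes in its computed bond order, though it is drawn as a single bond on both sides. Signs aside, the labelled atoms bear 0.31 e less charge at the transition state than at the reactant end of the path. Take 100 steps computed alike whose labelled atoms bear over 0.10 e less charge, signs aside, at the transition state: acetonitrile in the conductor-like model lowers the barrier in 31 of them, leaves it about the same in 36 and raises it in 33; this step is among the 33 with the higher barrier; in SMD acetonitrile leaves this step's barrier about the same.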